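From `CC(C)(C)[C:1]([C+](C(F)(F)F)[CH:8]=[CH2:5])=[CH2:6]>>CC(C)(C)[C:1]1=C(C(F)(F)F)[CH+:8][CH2:5][CH2:6]1`, the bonds to make and break: C5-C6 gets made, nothing gets broken outright, and C5-C8 and C1-C6 each drop to a single bond. The step drawn here, read from left to right, is a 4 pi electrocyclic ring closure of a pentadienyl cation. Note to self: get the atoms straight, because the unlabelled carbon does a lot of the work in this drawing. The reactant, `[CH2:5]=[CH:8][C+]([C:1](=[CH2:6])C(C)(C)C)C(F)(F)F`, is an open-chain cation. Its chain has five carbons, in the sequence C6, C1, the unlabelled carbon, C8, C5. The formal positive charge is drawn on the unlabelled carbon, in the middle of the chain. That carbon carries no hydrogen: its three bonds go to C1, to C8 and to the trifluoromethyl group. C1 bears the tert-butyl group and is doubly bonded to C6, a methylene end. C8 bears one hydrogen and is doubly bonded to C5, the other methylene end. C5 and C6 are the chain termini, neither has a substituent, and in the reactant they are unbonded. Both groups on the chain stand on neighbouring carbons, C1 and the unlabelled one, and C8 has none. The product, `CC(C)(C)[C:1]1=C(C(F)(F)F)[CH+:8][CH2:5][CH2:6]1`, holds a five-membered ring, closed by C5-C6. New in it: C5 and C6 are now ring methylene carbons, a double bond links C1 to the unlabelled carbon, and the formal positive charge stands on C8, which still bears its hydrogen. The tert-butyl group stays on C1, and the trifluoromethyl group stays on the unlabelled carbon. The geometries come from B3LYP-D3(BJ)/def2-SVP; the barriers, electronic energies in the gas phase, count from the reactant at its lowest located minimum. This step's barrier is 1.1 kcal/mol at B3LYP-D3(BJ)/def2-SVP and 0.9 kcal/mol at B3LYP-D3(BJ)/def2-TZVP: it moves by -0.2 kcal/mol. Of its class 188 steps are computed alike: for them that move has a median of 0.0 kcal/mol, and eight of ten lie between -0.8 kcal/mol and +0.4 kcal/mol: this step lies inside that span. Between B3LYP-D3(BJ)/def2-SVP and B3LYP-D3(BJ)/def2-TZVP the class's median move is small, 0.0 kcal/mol: on a next step of this class computed alike it is the allowance that counts: 0.8 kcal/mol around the barrier at B3LYP-D3(BJ)/def2-SVP with the median added, as in eight of ten or more of these steps. On this step itself 1.1 kcal/mol with the median added gives 1.1 kcal/mol, 0.2 kcal/mol from the 0.9 kcal/mol at B3LYP-D3(BJ)/def2-TZVP: within that allowance; with nothing added the two barriers lie 0.2 kcal/mol apart; this step is itself among the 188 steps counted.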